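Notes to self, the step as drawn: `N([C@H](C(=O)N1[C@H](C(N[C:1]2[C@@H](C2)C=C)=O)CCC1)C(C)(C)C)C(OC(C)(C)C)=O.[CH:8](C#N)=[CH2:7]>>CC(C)(C)OC(=O)N[C@@H](C(C)(C)C)C(N1[C@@H](CCC1)C(=O)N[C@@:1]1([CH2:7][CH:8]C#N)C[C@H]1C=C)=O`. Look at the reacting atoms and their neighbours. C1 sits in a three-membered ring and carries the amide nitrogen, and it is drawn with one bond too few for a neutral closed-shell carbon. One ring neighbour of C1 is a methylene, and the other bears a vinyl group. The carbonyl of the amide leads on into a five-membered ring, some atoms out from C1. On the alkene, C7 is the bare methylene end and C8 bears the cyano group.

As drawn, the step is an attack of a carbon radical on an alkene bearing an acceptor group.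

Bookkeeping: C1-C7 forms, and nothing in the drawing breaks. C7-C8 becomes a single bond. In the product, C1 has four bonds and the open valence sits on C8, right beside the cyano group.

Open questions: how far apart are C1 and C7 at the saddle point? How much has the alkene bond changed there? How high is the barrier, and where does the step come out?

The transition state has C1-C7 at 2.40 Å in the transition state, and the new bond in the product shows a C1-C7 separation of 1.53 Å at the path's end. For the alkene bond, the three pictures give C7-C8 at 1.33 Å at the reactant end, C7-C8 at 1.35 Å at the saddle point and C7-C8 at 1.49 Å at the product end.

Now the energies: the scale is gas-phase free energy (low modes after Grimme, 1 atm and 298 K), from the complex of both partners. A neural network potential named OrbMol v2 supplied both geometries and energies. The addition has a 4.2 kcal/mol barrier. For the whole step, the calculation yields a -30.9 kcal/mol reaction energy, between the minima at either end. Just one starting conformer and arrangement of the partners was followed. The potential mimics ωB97M-V in def2-TZVPD.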